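`COC(=O)[C:3]1=[C:2](c2ccc(F)cc2)[N:1](C)[C:9](=[O:8])[C:10]1=[O:6]>>COC(=O)[C:3](/[C:2](c1ccc(F)cc1)=[N:1]/C)=[C:10]=[O:6].[C-:9]#[O+:8]`

`COC(=O)[C:3]1=[C:2](C(F)(F)F)[N:1](C)[C:9](=[O:8])[C:10]1=O>>COC(=O)[C:3](/[C:2](C(F)(F)F)=[N:1]/C)=[C:10]=O.[C-:9]#[O+:8]`

The pair shown is made of two reactions of a single class: each time, from left to right as drawn, a loss of carbon monoxide from a pyrrole-2,3-dione to an imidoylketene.

One group is all that differs between the two structures: on C2 the 4-fluorophenyl member carries a 4-fluorophenyl group, and the trifluoromethyl member carries a trifluoromethyl group. On the left-hand side of each reaction stands a single molecule, built on a five-membered ring of N1, C2, C3, C10 and C9, with a methyl group on N1, a methyl ester on C3 and a ring carbonyl at each of C9 and C10. The right-hand side holds two molecules: an open-chain imidoylketene and carbon monoxide. Two bonds are gone, N1-C9 and C9-C10, and the ring is gone with them. C9 and O8 make up the carbon monoxide, and C9-O8 rises to a triple bond. In the imidoylketene, N1-C2 rises to a double bond, C3-C2 drops to a single bond and C10-C3 rises to a double bond, so C10 has two double bonds, one to C3 and one to its oxygen. No new bond joins atoms that stand apart on the left-hand side. The changed group stands on C2 on both sides, so it sits directly on an atom whose bonds change. N1 and C3 are the neighbours of C2 in the ring, and C9 and C10 lie one atom beyond those.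

Both reaction energies are defined alike: the difference between the separate, relaxed molecules of the two sides, with the left-hand side subtracted; in the solvent model no structure is relaxed again: reactants and products stand as optimised in the gas phase; a difference of 1.0 kcal/mol or less is too close to call; above that, the lower reaction energy is the more negative or less positive one; neither the kind of energy nor the level changes: each number is an electronic reaction energy at B3LYP-D3(BJ)/def2-SVP.

The reaction energies in the gas phase are 40.3 kcal/mol (the 4-fluorophenyl member) and 35.2 kcal/mol (the trifluoromethyl member): the trifluoromethyl member is lower in reaction energy by 5.1 kcal/mol.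

In a conductor-like polarizable continuum model of acetonitrile the 4-fluorophenyl member shows a reaction energy of 45.5 kcal/mol, the trifluoromethyl member one of 38.9 kcal/mol; the trifluoromethyl member's reaction energy is the lower of the two, by 6.6 kcal/mol.

On paper, the trifluoromethyl member's reaction forwards and the 4-fluorophenyl member's backwards add up to an exchange, whose energy is the trifluoromethyl member's reaction energy less the 4-fluorophenyl member's.

The shifts from the gas phase to the conductor-like model of acetonitrile are +5.2 kcal/mol (the 4-fluorophenyl member) and +3.7 kcal/mol (the trifluoromethyl member); that takes the difference from -5.1 kcal/mol to -6.6 kcal/mol: a change of 1.5 kcal/mol.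

Within the class (252 counted pairs from 158 reactions), 0.7 kcal/mol is the median size of a difference's change, 4.5 kcal/mol that of a reaction energy's shift; in eight pairs out of ten the change is 1.5 kcal/mol or less; a lower member is named in the gas phase in 196 pairs; in the conductor-like model of acetonitrile that member stays lower in 174, gives way in 2, and the call is too close in 20; this pair was itself counted for the class.

On a further pair from this class, the difference in the gas phase serves as the estimate in the conductor-like model of acetonitrile, to within 1.5 kcal/mol eight times out of ten; the ranking is kept in 174 of 196 ranked pairs; single reaction energies are shifted at least twice as much, 4.5 kcal/mol against 0.7 kcal/mol in the median; what is measured is the change of medium, not the error of the continuum model.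

Carried over unchanged, this pair's difference would be off by 1.5 kcal/mol, within the 1.5 kcal/mol allowed; and the trifluoromethyl member keeps the lower reaction energy from the gas phase to the conductor-like model of acetonitrile.

How often such an estimate holds was counted on some computed cases of the class; for further cases it may hold less often.

B3LYP-D3(BJ)/def2-SVP puts the gas-phase reaction energies too high: on the same geometries ωB97M-V/def2-TZVP gives +29.1 kcal/mol for the 4-fluorophenyl member and +24.4 kcal/mol for the trifluoromethyl member.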